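Exam question: trace the step below along its path, from the reactant end to the product end, and give its barrier.

Answer. At the reactant end of the path every bond stands as drawn on the left of this reaction: `C[N:6]=[C:7]=Nc1ccc(C#N)cc1.C[C:9](=[O:8])[OH:4]>>C[NH:6]/[C:7](=N/c1ccc(C#N)cc1)[O:8][C:9](C)=[O:4]`.

As drawn, from left to right, this step is an addition of a carboxylic acid to a carbodiimide over a ring of six, giving the O-acylisourea.

On the left, N6 carries a methyl group and is doubly bonded to C7. C7 is doubly bonded in turn to the second nitrogen, which carries the benzene ring with its cyano group. In the acid, C9 carries a methyl group, a double bond to O8 and a single bond to O4, and O4 carries H4. On the right, the former H4 stands on N6 and O8 is joined to C7. Two bonds form, N6-H4 and C7-O8, and one breaks, O4-H4. N6-C7 drops to a single bond, O8-C9 drops to a single bond, and C9-O4 rises to a double bond. C7 keeps its double bond to the second nitrogen, and O4 becomes the new carbonyl oxygen. Two matters are open from the drawing alone: the place of the transition state on the path, and the order in which the bonds change.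

The level is B3LYP-D3(BJ)/def2-SVP in the gas phase, the energies are given in electronic energy and a barrier is counted from the complex of the two partners, unless something else is named. By bond order is meant the Wiberg bond order in the IAO basis, by charge the IAO charge.

On the climb, look at the three bonds N6-H4, C7-O8 and O4-H4: 26% of the way along the stretch of the path in which the bonds change, the electronic energy at B3LYP-D3(BJ)/def2-SVP in the gas phase lies 10.6 kcal/mol above the complex of the two partners; N6-H4 measures 1.55 Å (bond order 0.21), C7-O8 measures 2.21 Å (0.11), O4-H4 measures 1.03 Å (0.64).

Where does the transition state lie? 42% of the stretch of the path in which the bonds change lies before the transition state. At that saddle point the calculation finds a barrier that comes to 15.0 kcal/mol in electronic energy above the complex of the two partners at B3LYP-D3(BJ)/def2-SVP in the gas phase. Right beside it stands a barrier that comes to 18.2 kcal/mol in electronic energy above the complex of the two partners at ωB97M-V/def2-TZVP//B3LYP-D3(BJ)/def2-SVP in the gas phase.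

How far have the bonds come at the saddle point? At the transition state the three forming and breaking bonds stand, on average, at 42% of their change in bond order; under 40% counts as early and over 60% as late, so it is central; the per cent of the stretch measures something else, the place on the way.

Do N6-H4 and O4-H4, the two bonds at H4, change together or one after the other? Along the path N6-H4 and O4-H4 change together.

Where along the stretch does each of the three bonds reach the midpoint of its change? N6-H4 reaches half of its change at 43% of the stretch of the path in which the bonds change, O4-H4 reaches half of its change at 43% of that stretch, and C7-O8 reaches half of its change at 54% of that stretch.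

The path has a single stage.

Now return to N6-H4, C7-O8 and O4-H4 on the far side of the saddle point: 98% of the way along the stretch of the path in which the bonds change, the electronic energy at B3LYP-D3(BJ)/def2-SVP in the gas phase lies 5.1 kcal/mol below the complex of the two partners; N6-H4 measures 1.02 Å (bond order 0.80), C7-O8 measures 1.44 Å (0.89), O4-H4 measures 1.70 Å (0.09).

From the point at 98% of that stretch the energy has 4.4 kcal/mol yet to fall to the minimum at the product end of the path.

The step has a reaction energy that comes to -9.5 kcal/mol in electronic energy between the minima at the two ends of the path at B3LYP-D3(BJ)/def2-SVP in the gas phase.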